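Student: How do I work out what this open-chain bromide does when it closes to a ring?

Tutor: At the transition state of this ring closure, how close do the two ring-closing carbons stand? Start from the drawing: `Br[C:1](=[CH2:2])[N-:5][N+:8]#[C:6]c1ccccc1>>Br[C:1]1=[N:5][N:8]=[C:6](c2ccccc2)[CH2:2]1`. The step drawn here, read from left to right, is a 1,5-electrocyclisation of an N-vinyl nitrile imine.

Walk along the chain on the left. C2 is a methylene end, doubly bonded to C1, and C1 carries the bromine. C1 is joined to N5, which bears the formal negative charge. N5 is joined to N8, which bears the formal positive charge, and N8 is triply bonded to C6, which carries the phenyl ring. On the right, C1, N5, N8, C6 and C2 make a five-membered ring. So one bond forms, C6-C2, and none breaks. Other bonds change as well: C1-C2 drops to a single bond, N5-C1 rises to a double bond, and C6-N8 is drawn triple on the left and double on the right.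

The phenyl ring sits on C6, an atom of the new bond, and the bromine sits on C1, next to its other atom. Where does the transition state lie between the two ends? Does charge shift between C6 and C2 on the way there?

Take the distance. The calculation has a C6-C2 distance of 2.42 Å at the transition state, and then a C6-C2 distance of 1.51 Å at the product end of the path.

Now a yardstick for bonds and atoms: by bond order is meant the Wiberg bond order in the IAO basis, by charge the IAO charge, at B3LYP-D3(BJ)/def2-SVP. The new bond shows a C6-C2 bond order of 0.32 at the transition state, and C6-C2 stands at 26% of its change in bond order. Along the chain stand an N5-C1 bond order of 1.34, a C1-C2 bond order of 1.54 and a C6-N8 bond order of 2.00. Where does that leave the step as a whole? The transition state is early, and the path has a single stage.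

What about the charges on the two carbons? The computed values run from a charge of 0.07 e on C6 at the reactant end of the path to a charge of 0.07 e on C6 at the transition state. On the partner atom they run from a charge of -0.39 e on C2 at the reactant end of the path to a charge of -0.39 e on C2 at the transition state.

How high is the climb, and where does it end? The level is ωB97M-V/def2-TZVP//B3LYP-D3(BJ)/def2-SVP in the gas phase and the energies are given in electronic energy, unless something else is named; a barrier is counted from the reactant at its lowest located minimum. The climb comes out as a 15.4 kcal/mol barrier in electronic energy above the reactant at its lowest located minimum at ωB97M-V/def2-TZVP//B3LYP-D3(BJ)/def2-SVP in the gas phase. The step closes with a reaction energy in electronic energy between the separate, relaxed molecules of the two sides at ωB97M-V/def2-TZVP//B3LYP-D3(BJ)/def2-SVP in the gas phase that comes to -48.9 kcal/mol.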